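`CC(=O)N(C)c1cc[c:3]([N:4]=[N+:9]=[N-:5])[n:1]c1`

Both molecules as drawn are pyridines with an azide on C3, the carbon next to the ring nitrogen N1: `CC(=O)N(C)c1cc[c:3]([N:4]=[N+:9]=[N-:5])[n:1]c1` and `[N-:5]=[N+:9]=[N:4][c:3]1ccc(-c2ncco2)c[n:1]1`. The azide chain runs N4, N9, N5, with N4 bonded to C3. N1-N5 forms, so a second ring closes onto the pyridine. For the acetyl(methyl)amino member the step is `CC(=O)N(C)c1cc[c:3]([N:4]=[N+:9]=[N-:5])[n:1]c1>>CC(=O)N(C)c1cc[c:3]2[n:4][n:9][n:5][n:1]2c1`. The one change is the group on the ring carbon para to C3 and meta to N1: an acetyl(methyl)amino group in one member, an oxazol-2-yl group in the other. That carbon gains and loses no bond, and it is not next to any atom that does.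

From these structures the forecaster reasoned that the barrier would depend on how nucleophilic N1 was. It expected the acetyl(methyl)amino group to feed some lone-pair density into the ring, and that density should ease the closure. In the forecaster's view the oxazol-2-yl group would withdraw density from the pyridine and leave less lone-pair availability on N1. The forecaster expected the acetyl(methyl)amino member to have the lower barrier, and it guessed a figure for the gap.

What follows is electronic energy at ωB97M-V/def2-TZVP on geometries from B3LYP-D3(BJ)/def2-SVP in the gas phase wherever nothing else is named, with each barrier counted from the reactant at its lowest located minimum. Concerning the direction of the effect, the blind forecast that the acetyl(methyl)amino member would have the lower barrier does not hold: the barrier in electronic energy above the reactant at its lowest located minimum at ωB97M-V/def2-TZVP//B3LYP-D3(BJ)/def2-SVP in the gas phase for the acetyl(methyl)amino member, 21.9 kcal/mol, is higher than that for the oxazol-2-yl member, 20.2 kcal/mol. The blind forecast of 1.5 kcal/mol for the gap by which the acetyl(methyl)amino member would lie below the other, both barriers taken in electronic energy above the reactant at its lowest located minimum at ωB97M-V/def2-TZVP//B3LYP-D3(BJ)/def2-SVP in the gas phase, came out 3.2 kcal/mol too large. From one member to the other, the barrier in electronic energy above the reactant at its lowest located minimum at ωB97M-V/def2-TZVP//B3LYP-D3(BJ)/def2-SVP in the gas phase of the acetyl(methyl)amino member lies 1.7 kcal/mol above that of the oxazol-2-yl member.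

The transition states come next. The bond to look at is N1-N5, the new bond of the step, joining the ring nitrogen to the end of the azide chain. By bond order is meant the Wiberg bond order in the IAO basis, at B3LYP-D3(BJ)/def2-SVP. The two members are about the same in the N1-N5 distance and the share of its change in bond order that N1-N5 has made, all at the transition state. Placed on the path as a whole, the transition state is early in both members.

The remaining question is where the step ends, with the second ring closed in each product. The reaction energy in electronic energy between the separate, relaxed molecules of the two sides at ωB97M-V/def2-TZVP//B3LYP-D3(BJ)/def2-SVP in the gas phase for the oxazol-2-yl member, -3.7 kcal/mol, and that for the acetyl(methyl)amino member, -3.2 kcal/mol, are about the same. Beside the barriers above stands a second pair, for the reader to set against the first: the barrier in electronic energy above the reactant at its lowest located minimum at B3LYP-D3(BJ)/def2-SVP in the gas phase for the acetyl(methyl)amino member, 22.3 kcal/mol, is higher than that for the oxazol-2-yl member, 20.8 kcal/mol.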